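Around the reacting atoms of `O=[C:9]([N:8]=[N+:4]=[N-:5])[CH2:2]C1CC1>>[N:5]#[N:4].O=[C:9]=[N:8][CH2:2]C1CC1`, the groups can be read directly from the drawing. C9 is a carbonyl carbon: it carries the carbonyl oxygen, the methylene carbon C2 and the azide chain that begins at N8. C2 carries two hydrogens and, as its remaining neighbour, a carbon of a cyclopropane ring. That ring has three carbon atoms and no heteroatom. The azide chain runs from N8 through N4 to N5, drawn with two double bonds, a formal positive charge on N4 and a formal negative charge on N5. N8 has C9 and N4 as its only neighbours. The reactant is an acyl azide, and its acyl part is a cyclopropylacetyl group. On the right stand two uncharged molecules: dinitrogen, made of N4 and N5, and an isocyanate, in which N8 is bonded to C9 and C2. As drawn, from left to right, this step is a Curtius rearrangement.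

Setting the two sides against each other gives the bond changes. C2-N8 forms, a new bond between the methylene carbon and the nitrogen attached to the carbonyl carbon. C2-C9 breaks, and the methylene carbon is lost from the carbonyl carbon. N8-N4 breaks, and this releases N4 and N5 as one molecule. One bond therefore forms and two break, all in the same step. C9-N8, drawn single in the reactant, rises to a double bond. N4-N5, drawn double in the reactant, becomes the triple bond of dinitrogen. The carbonyl oxygen stays on C9, which ends with two double bonds, one to that oxygen and one to N8. The cyclopropylmethyl group passes as a whole from C9 to N8, and its ring is drawn alike on both sides. Of the three nitrogen atoms, N8 stays in the organic product and the other two depart. The question for this step is how far its three forming and breaking bonds have come at the saddle point of the path, and where that places it among steps of its class.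

Energies are electronic, at B3LYP-D3(BJ)/def2-SVP in the gas phase, counted from the minimum at the reactant end of the path; how far a bond has come means the share made of its change in Wiberg bond order between the path's two ends. 34.9 kcal/mol is the barrier, -46.7 kcal/mol the reaction energy. The saddle point has C2-N8 at 2.19 Å (bond order 0.16), C2-C9 at 1.60 Å (bond order 0.77) and N8-N4 at 1.79 Å (bond order 0.48). At the saddle point the three forming and breaking bonds have come 34% of their way on the mean; its class, 165 steps computed alike, has a median of 35%, with eight of ten from 33% to 36%: this step lies at the lower edge of that span, within a point of its end. Cut in two at their median reaction energy, -47.7 kcal/mol, these steps stand so: the more downhill half has its saddle points at a median of 35%, the other half at 35%: within a point of each other: in this class the two halves do not part; this step is of the less downhill half. Three classes computed alike, in the order of their median reaction energies, each with that median and with the median of how far the bonds have come at its saddle points: this step's own class, 165 steps: -47.7 kcal/mol, 35%; 45 steps of the kind a 1,3-dipolar cycloaddition of an azimine to an alkene: -26.9 kcal/mol, 39%; 58 steps of the kind a 1,5-electrocyclisation of a vinyldiazo compound to a 3H-pyrazole: -2.4 kcal/mol, 41%. Within 2 points of the median of this step's class: there lie eight of ten or more of its steps, and so much a next step of the class has to allow for. With the geometries unchanged, a better level, ωB97M-V/def2-TZVP, gives this step a barrier of 26.9 kcal/mol and a reaction energy of -54.4 kcal/mol. At ωB97M-V/def2-TZVP the median reaction energy for this step's class would be about -56 kcal/mol in place of -47.7 kcal/mol. At ωB97M-V/def2-TZVP the median reaction energy for the 1,5-electrocyclisation of a vinyldiazo compound to a 3H-pyrazole would be about -9 kcal/mol in place of -2.4 kcal/mol.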